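`Cl[C:5][CH2:4]Cc1ccccc1`

Where between C4 and C5 does H4 stand at the transition state? We put the step on the board: `Cl[C:5][CH2:4]Cc1ccccc1>>Cl/[CH:5]=[CH:4]/Cc1ccccc1`. As drawn, from left to right, this step is a 1,2-shift of hydrogen in a singlet carbene.

Let us read the two sides. On the left, C5 carries the chlorine and is bonded to C4, and C4 carries two hydrogens, H4 among them, along with the benzyl group. On the right, C5 holds the chlorine and the former H4, while C4 keeps one hydrogen and the benzyl group. One bond forms, H4-C5, and one breaks, H4-C4, and C4-C5 rises to a double bond. What are the lengths of the two bonds to H4 at the saddle point? Where does that saddle point stand between reactant and product? How high is the climb, and where does the step end?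

We begin with the bond that has to break: the calculation has an H4-C4 distance of 1.12 Å at the reactant end of the path. Our question from the start now has its answer: H4-C5 at the transition state, 1.32 Å, and H4-C4, 1.31 Å, are about the same. The new bond ends with an H4-C5 distance of 1.09 Å at the product end of the path.

The bond orders are of Wiberg's kind, in the IAO basis and the charges are IAO charges, at B3LYP-D3(BJ)/def2-SVP. How far has each bond come? The structure at the saddle point has a bond order of 0.45 for H4-C5 at the transition state beside a bond order of 0.46 for H4-C4. H4-C5 has covered 45% of the way to its product bond order, and H4-C4 has covered 48% of the way to its product bond order. We also read a synchronicity of 0.97 at the transition state. And the bond between the two carbons? Here the calculation finds a bond order of 1.46 for C4-C5 at the transition state.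

What happens to the charge on the two carbons as H4 crosses over? C4 carries a charge of -0.25 e on C4 at the reactant end of the path, then a charge of -0.10 e on C4 at the transition state. C5 carries a charge of -0.15 e on C5 at the reactant end of the path, then a charge of -0.28 e on C5 at the transition state.

Where on the path are we? The saddle point is central, and the path runs in one stage.

Now for the energies: the level is ωB97M-V/def2-TZVP//B3LYP-D3(BJ)/def2-SVP in the gas phase and the energies are given in electronic energy, unless something else is named; a barrier is counted from the reactant at its lowest located minimum. The climb comes out as a barrier of 8.9 kcal/mol in electronic energy above the reactant at its lowest located minimum at ωB97M-V/def2-TZVP//B3LYP-D3(BJ)/def2-SVP in the gas phase. And where does the step end? The computed answer is a -58.5 kcal/mol reaction energy in electronic energy between the separate, relaxed molecules of the two sides at ωB97M-V/def2-TZVP//B3LYP-D3(BJ)/def2-SVP in the gas phase.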